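Let us start from what stands on the board. The reactant is `O[CH:4]([CH:5]=[O:9])[CH:6]=[O:8]`. Its middle carbon, C4, carries a hydroxyl group, one hydrogen and two aldehyde groups. One aldehyde is C5 with its oxygen O9 and its hydrogen H5. The other is C6 with its oxygen O8. On the product side we draw `[O+:9]#[C-:5]` and `O/[CH:4]=[CH:6]\[OH:8]`.

Now we read the bond changes off these drawings. C4-C5 breaks, and that frees C5 and O9 as a fragment of their own. C5-H5 breaks as well. O8-H5 forms, so the hydrogen of one aldehyde ends on the oxygen of the other. C5-O9 rises to a triple bond, C6-O8 drops to a single bond, and C4-C6 rises to a double bond. What remains is a carbon-carbon double bond with a hydroxyl group at each end.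

At the saddle point, five of the six named atoms form a ring: H5, C5, C4, C6 and O8. The sixth atom, O9, stands outside that ring, and so does its bond to C5.

The saddle point and the minima on both sides of it were optimised at B3LYP-D3(BJ)/def2-SVP, and the two other levels are single points on those structures. How high is the climb to this saddle point? What does each of the other levels do to that height? Before any energy we fix our convention: unless something else is named, an energy here is an electronic energy at B3LYP-D3(BJ)/def2-SVP in the gas phase, and a barrier is counted from the minimum at the reactant end of the path.

We take the shifts at the outset, one level at a time. For M06-2X, in electronic energy in the gas phase, the change from B3LYP-D3(BJ)/def2-SVP to M06-2X/def2-TZVP//B3LYP-D3(BJ)/def2-SVP raises the barrier, counted from the minimum at the reactant end of the path, by 2.7 kcal/mol. For the remaining level, in electronic energy in the gas phase, the change from B3LYP-D3(BJ)/def2-SVP to ωB97M-V/def2-TZVP//B3LYP-D3(BJ)/def2-SVP raises the barrier, counted from the minimum at the reactant end of the path, by 3.4 kcal/mol.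

Then come the barriers themselves, in the same order of levels: keeping the structures of the saddle point and of the minima on both sides as B3LYP-D3(BJ)/def2-SVP gave them, the barrier in electronic energy above the minimum at the reactant end of the path in the gas phase is 40.8 kcal/mol at B3LYP-D3(BJ)/def2-SVP, 43.5 kcal/mol at M06-2X/def2-TZVP and 44.2 kcal/mol at ωB97M-V/def2-TZVP.

That leaves the energy between the two ends of the path. With the geometry's own level we obtain an 11.5 kcal/mol reaction energy in electronic energy between the minima at the two ends of the path at B3LYP-D3(BJ)/def2-SVP in the gas phase. The next single point yields a 5.0 kcal/mol reaction energy in electronic energy between the minima at the two ends of the path at M06-2X/def2-TZVP//B3LYP-D3(BJ)/def2-SVP in the gas phase. The remaining one comes out as a 6.3 kcal/mol reaction energy in electronic energy between the minima at the two ends of the path at ωB97M-V/def2-TZVP//B3LYP-D3(BJ)/def2-SVP in the gas phase.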